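Note to self, start with what hangs on the reacting atoms in the drawing: `O=[C:4]=[CH2:1].c1coc([C:3]#[CH:2])c1>>O=[C:4]1[CH2:1][CH:2]=[C:3]1c1ccco1`. The step drawn here, read from left to right, is a [2+2] cycloaddition of a ketene with an alkyne to a cyclobutenone. The ketene is three heavy atoms in a row. Its methylene end, C1, carries two hydrogens, and its central carbon, C4, carries the oxygen through a double bond, with a second double bond running to C1. The alkyne is terminal: C2 carries one hydrogen, while C3 carries a furan ring, attached through the ring carbon next to the furan oxygen. Two bonds form. C1-C2 joins the methylene end of the ketene to the hydrogen-bearing alkyne carbon, and C4-C3 joins the central ketene carbon to the furan-bearing alkyne carbon. C1-C4 drops to a single bond. C3-C2 is triple in the alkyne and double in the product. The ring drawn in the product holds four carbons, in the sequence C4, C1, C2, C3. The furan stands on C3, directly bonded to the carbonyl carbon C4, and the methylene C1 lies between C4 and the alkene carbon C2. Each barrier stands above the separated molecules; all barriers rest on electronic energies from B3LYP-D3(BJ)/def2-SVP; every structure stays as optimised in the gas phase; a solvent model changes the energy alone. This step's barrier stands at 25.2 kcal/mol in the gas phase and at 24.4 kcal/mol in a conductor-like polarizable continuum model of acetonitrile: a change of -0.8 kcal/mol. Taking the 80 counted steps of the class together, the median shift of the barrier is -1.7 kcal/mol; eight of ten lie between -3.2 kcal/mol and -0.4 kcal/mol; this step is one of the counted; it lies within that span. For a further step that belongs to this class, the estimate of the barrier in the conductor-like model of acetonitrile is the value in the gas phase less 1.7 kcal/mol, the margin being 1.5 kcal/mol, the span's greatest distance from the median; what the margin covers is the shift's spread among the counted steps, not a model's error; at 1.5 kcal/mol the margin is over half of the median's 1.7 kcal/mol: the rule says which way the barrier shifts rather than how far. Taking this step as the case, 25.2 kcal/mol less 1.7 kcal/mol is 23.5 kcal/mol; the barrier computed in the conductor-like model of acetonitrile is 24.4 kcal/mol, so that 0.9 kcal/mol lies between the two, inside the margin; without the 1.7 kcal/mol of the rule the gap is 0.8 kcal/mol, the smaller of the two: here the 1.7 kcal/mol takes the estimate further off.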